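Which groups sit on the reacting atoms in `C[Si](C)(C)C[SiH2:3][CH2:5]/[CH:1]=[CH:7]/C>>C[Si](C)(C)C[SiH2:3][C@H:7](C)[CH:1]=[CH2:5]`? As drawn, from left to right, this step is a 1,3-silyl shift of an allylsilane.

What does the silicon end of the reactant carry? Si3 bears two hydrogens, the methylene carbon C5 and a trimethylsilylmethyl group. That group's own methylene links Si3 to a second silicon atom with three methyl groups, and none of the bonds around this second silicon appears among those that change.

What lies along the carbon chain? C5 bears two hydrogens and joins Si3 to C1. C1 is an alkene carbon with one hydrogen, and a double bond joins it to C7. C7 carries one hydrogen and a methyl group. As drawn, the alkene is trans, with C5 and the methyl group on opposite sides of the double bond. C5 and C1 carry nothing except hydrogen beyond the atoms of the chain, and the only carbon substituent on the alkene's far end is that methyl group on C7.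

Which bonds change? Si3 and C7 are unbonded in the reactant, and Si3-C7 forms. Si3-C5 breaks. C5-C1 rises to a double bond. C1-C7 drops to a single bond. The atoms C5, C1 and C7 stay linked in that sequence.

What is new in the product, `[CH2:5]=[CH:1][C@@H:7](C)[SiH2:3]C[Si](C)(C)C`? C7 now bears Si3, the methyl group, one hydrogen and C1, four different substituents, which make it a stereocentre as drawn. C5 is now the methylene end of a terminal vinyl group.

Electronic energies in the gas phase, barriers from the reactant at its lowest located minimum; both levels on geometries from B3LYP-D3(BJ)/def2-SVP. Between B3LYP/def2-SVP and B3LYP-D3(BJ)/def2-SVP this step's barrier moves by -1.0 kcal/mol: from 51.6 kcal/mol to 50.6 kcal/mol. The class's own record, 138 steps computed alike: a median move of -1.6 kcal/mol, eight of ten from -2.6 kcal/mol to -0.4 kcal/mol: this step lies inside that span. In eight of ten or more of these steps the class's median, added to the barrier at B3LYP/def2-SVP, gave the barrier at B3LYP-D3(BJ)/def2-SVP to within 1.2 kcal/mol: on a next step of the class computed alike allow for that much. This step's own sum, 50.0 kcal/mol, misses its barrier at B3LYP-D3(BJ)/def2-SVP by 0.6 kcal/mol: within the allowance; without the median added the miss is 1.0 kcal/mol; this step is one of the 138 steps counted.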